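`F/[CH:5]=[CH:7]/[O:6][CH2:4][C:3]#[CH:9]>>F[C@@H:5]([CH:9]=[C:3]=[CH2:4])[CH:7]=[O:6]`

`CCOC(=O)/[CH:5]=[CH:7]/[O:6][CH2:4][C:3]#[CH:9]>>CCOC(=O)[C@H:5]([CH:9]=[C:3]=[CH2:4])[CH:7]=[O:6]`

The two reactions shown share their class: either one, taken from left to right as drawn, is a propargyl Claisen-type [3,3]-sigmatropic rearrangement to an allene.

Both the fluoro member and the ethoxycarbonyl member have one molecule on each side, and in both the bond changes lie among the same six atoms: C5, C7, O6, C4, C3 and C9. On the left-hand side, O6 links two carbons: C7, which belongs to the double bond C5-C7, and C4, a methylene carbon that carries the triple bond C3-C9. On the right-hand side, O6 is the oxygen of an aldehyde at C7, and C9, C3 and C4 form an allene, with C4 as its methylene end. The right-hand side has a bond that the left-hand side lacks, the new bond C5-C9, which joins the aldehyde carbon's neighbour to the allene. O6-C4 is lost. In the drawing, C7-O6 and C4-C3 each rise to a double bond, C5-C7 drops to a single bond, and the triple bond C3-C9 drops to a double bond. The one group that differs stands on C5 on both sides: a fluorine atom in the fluoro member, and in the ethoxycarbonyl member an ethoxycarbonyl group bound through its carbonyl carbon. On each side, the group sits on an atom whose bonds change.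

The structures of reactants and products were optimised once, at B3LYP-D3(BJ)/def2-SVP, and their harmonic frequencies come from that level too; the level B3LYP-D3(BJ)/def2-SVP and the gas phase are common to the four reaction energies; right-hand side less left-hand side, taken between the reactant and the product, each at its lowest located minimum: that is either member's reaction energy; which member has the lower, that is the more negative, reaction energy is said only for differences above 1.0 kcal/mol; free energy is meant at 298.15 K, with each molecule as an ideal gas at 1 atm. In electronic energy the fluoro member shows a reaction energy of -26.6 kcal/mol, the ethoxycarbonyl member one of -15.9 kcal/mol; the two differ by 10.7 kcal/mol, with the fluoro member the lower. The reaction energies in free energy are -28.5 kcal/mol (the fluoro member) and -18.2 kcal/mol (the ethoxycarbonyl member); the fluoro member's reaction energy is the lower of the two, by 10.3 kcal/mol. The difference, the ethoxycarbonyl member's reaction energy less the fluoro member's, is itself a reaction energy: that of a formal exchange, the ethoxycarbonyl member's reaction run forwards and the fluoro member's run backwards. On going from electronic energy to free energy the reaction energy of the fluoro member shifts by -1.9 kcal/mol, the one of the ethoxycarbonyl member by -2.3 kcal/mol: the difference goes from +10.7 kcal/mol to +10.3 kcal/mol, a change of 0.4 kcal/mol. From 54 reactions of this class 79 pairs were formed and counted: a reaction energy shifts by 1.2 kcal/mol in the median, a difference by 0.9 kcal/mol (sizes only); eight in ten differences change by 1.5 kcal/mol at most; ranking is possible in electronic energy for 69 pairs: in free energy the ranking comes out the same in 67, opposite in none, too close to call in 2; this pair is part of that count. If a further pair from the class is to be judged, estimate the difference in free energy by the one in electronic energy; eight times out of ten the two lie within 1.5 kcal/mol; the lower member stays the lower in 67 of 69 pairs that can be ranked; the 0.9 kcal/mol of a difference compares with 1.2 kcal/mol for a reaction energy on its own: larger, though not double; the counts compare one setting with the other and give no verdict on the harmonic treatment. The rule, applied to this pair, misses by 0.4 kcal/mol, within the 1.5 kcal/mol allowed; in electronic energy as in free energy, the lower reaction energy belongs to the fluoro member.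

How often such an estimate holds was counted on some computed cases of the class; for further cases it may hold less often.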